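On seeing the two structures, the forecaster thought that the barrier would depend on how well the reacting atoms could reach a closed loop of six.

The step as drawn is `C[C:5]#[C:7][C@H:3](c1ccc(Cl)cc1)[O:6][CH:2]=[CH2:9]>>C[C:5]([CH2:9][CH:2]=[O:6])=[C:7]=[CH:3]c1ccc(Cl)cc1`.

As drawn, from left to right, this step is a propargyl Claisen-type [3,3]-sigmatropic rearrangement to an allene.

In the computed transition state, the group on the carbon losing its bond to oxygen is pseudo-equatorial: seen along the breaking bond, it lies farther than that carbon's hydrogen from the carbon beyond the oxygen; the pseudo-axial arrangement was not computed, so this barrier is that of the pseudo-equatorial arrangement alone and is not shown to be the reaction's lowest.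

The drawing can be read atom by atom. In the reactant, O6 links C3 to the vinyl group, whose carbons are C2 and C9. C3 also carries a hydrogen, the chlorophenyl ring and the alkyne, whose carbons are C7 and C5, and C5 bears the methyl group. In the product, C9-C5 is a new bond and O6-C3 is lost. C2-O6 rises to a double bond, so the oxygen ends up in an aldehyde, and C9-C2 drops to a single bond. C3-C7 rises to a double bond and the triple bond C7-C5 becomes a double bond, which leaves C5, C7 and C3 as an allene.

The forecaster reasoned that the aryl ring on C3 should stabilize positive character at that carbon as the oxygen left. It argued that the forming aldehyde would supply a strong pull on the whole step. It concluded that these two features should bring the barrier down. The aryl ring was also expected to encourage early cleavage of O6-C3. The forecaster expected the forming carbon-carbon bond to be the longer of the two, since its carbons would still be far apart. It judged that bond breaking and bond making would proceed to comparable degrees. It inferred that the allene would be only partly formed at the transition state, and it concluded that this transition state would be central.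

Throughout, energies are given in electronic energy at PBE0-D3(BJ)/def2-TZVP//B3LYP-D3(BJ)/def2-SVP in the gas phase, unless something else is named, and a barrier is counted from the minimum at the reactant end of the path.

The calculation gives a barrier of 24.2 kcal/mol in electronic energy above the minimum at the reactant end of the path at PBE0-D3(BJ)/def2-TZVP//B3LYP-D3(BJ)/def2-SVP in the gas phase.

The blind forecast of 26.0 kcal/mol for the barrier in electronic energy above the minimum at the reactant end of the path at PBE0-D3(BJ)/def2-TZVP//B3LYP-D3(BJ)/def2-SVP in the gas phase was 1.8 kcal/mol too high, which counts as a hit.

For the step as a whole, the path closes with a reaction energy of -26.3 kcal/mol in electronic energy between the minima at the two ends of the path at PBE0-D3(BJ)/def2-TZVP//B3LYP-D3(BJ)/def2-SVP in the gas phase.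

Now the geometry, starting with the bond that is lost. The reactant has O6-C3 measuring 1.43 Å at the reactant end of the path, and the optimised saddle point has O6-C3 measuring 1.95 Å at the transition state.

The forecast of 1.95 Å for O6-C3 was exactly right, which counts as a hit.

The new bond is best approached from the other end of the path, with C9-C5 measuring 1.52 Å at the product end of the path, and the saddle point then shows C9-C5 measuring 2.46 Å at the transition state.

The forecast of 2.25 Å for C9-C5 was 0.21 Å too short.

In what comes next, by bond order is meant the Wiberg bond order in the IAO basis, by charge the IAO charge, at B3LYP-D3(BJ)/def2-SVP.

The computed saddle point has a bond order of 0.40 for O6-C3 at the transition state and a bond order of 0.21 for C9-C5. Elsewhere in the loop, the same structure shows a bond order of 1.37 for C2-O6 and a bond order of 1.32 for C3-C7. The remaining two bonds of the loop stand with a bond order of 1.57 for C9-C2 and a bond order of 2.47 for C7-C5.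

The two carbons that join start out as C9 with a charge of -0.36 e at the reactant end of the path and C5 with a charge of -0.02 e. The saddle point then has C9 with a charge of -0.33 e at the transition state and C5 with a charge of 0.02 e.

How far have the two drawn changes come? O6-C3 stands at 56% of its change in bond order, and C9-C5 stands at 21% of its change in bond order. Bond breaking is thus further ahead of bond making than the forecaster expected when it judged the two comparable.

On average the two forming and breaking bonds stand at 39% of their change in bond order.

The blind forecast that the transition state would be central does not hold: the transition state is early.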